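Read the left side of `C[N-:7][N+:2]#[C:5]c1ccc([N+](=O)[O-])cc1.CC(=O)[C:1]#[CH:3]>>CC(=O)[c:1]1[c:5](-c2ccc([N+](=O)[O-])cc2)[n:2][n:7](C)[cH:3]1` group by group. One molecule is a short chain of three atoms, N7, N2 and C5. N7 carries a methyl group and a formal negative charge. N2 stands in the middle with a formal positive charge and has only its two neighbours. C5 carries a phenyl ring, and that ring has a nitro group at the para position. N2 and C5 are drawn with a triple bond between them. The other molecule is an alkyne, with C1 and C3 joined by its triple bond. C3 is the open end and carries one hydrogen. C1 carries an acetyl group, with its carbonyl carbon directly on the alkyne carbon.

The step drawn here, read from left to right, is a 1,3-dipolar cycloaddition of a nitrile imine to an alkyne.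

Two bonds form: C5-C1 and N7-C3. The methyl group stays on N7, the nitrophenyl ring stays on C5, the acetyl group stays on C1 and the hydrogen stays on C3. The product holds a five-membered ring with two nitrogens side by side. The carbon with the acetyl group is now bonded to the carbon with the nitrophenyl ring, and the carbon with the hydrogen is bonded to the nitrogen with the methyl group. The triple bonds C5-N2 and C1-C3 of the left side stand as ring bonds on the right.

What stays open is how high the climb is and where on the path the transition state comes. What follows is electronic energy at B3LYP-D3(BJ)/def2-SVP in the gas phase wherever nothing else is named, with each barrier counted from the complex of the two partners. Here by bond order is meant the Wiberg bond order in the IAO basis, by charge the IAO charge.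

Watch the atom pairs C5 with C1 and N7 with C3. 3% into the stretch of the path in which the bonds change, the electronic energy at B3LYP-D3(BJ)/def2-SVP in the gas phase stands at 4.0 kcal/mol above the complex of the two partners; C5-C1 is 2.71 Å long (bond order 0.06), N7-C3 is 2.44 Å long (0.12).

Where does the transition state lie? The transition state comes at 20% of the stretch of the path in which the bonds change.

How high is the climb to it? The calculation gives a barrier of 5.8 kcal/mol in electronic energy above the complex of the two partners at B3LYP-D3(BJ)/def2-SVP in the gas phase. Right beside it stands a barrier of 6.8 kcal/mol in electronic energy above the complex of the two partners at ωB97M-V/def2-TZVP//B3LYP-D3(BJ)/def2-SVP in the gas phase.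

How much of the change in the two forming bonds has happened by then? The two forming bonds have made 15% of their change in bond order at the transition state, on average: by that measure (under 40% early, over 60% late) it is early; where it lies on the way, in per cent of the stretch, is another measure. The path runs in one stage.

Now look again at C5-C1 and N7-C3 beyond the transition state. 76% into the stretch of the path in which the bonds change, the electronic energy at B3LYP-D3(BJ)/def2-SVP in the gas phase stands at 53.1 kcal/mol below the complex of the two partners; C5-C1 is 1.81 Å long (bond order 0.92), N7-C3 is 1.51 Å long (1.05).

At 76% of that stretch the path is not yet at its end: the energy there lies 56.8 kcal/mol above the minimum at the product end of the path. Over the whole path the calculation finds a reaction energy in electronic energy between the minima at the two ends of the path at B3LYP-D3(BJ)/def2-SVP in the gas phase that comes to -109.9 kcal/mol.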